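What stands on the reacting carbon in `CC(=O)OC[C@:8]1([Cl:4])[N:6]=[N:9]1>>CC(=O)OC[C:8][Cl:4].[N:6]#[N:9]`? C8 carries the chlorine Cl4 and a methylene group, and the oxygen on that methylene belongs to an acetate ester.

As drawn, from left to right, this step is a loss of dinitrogen from a diazirine to a carbene.

What is the reactant? The molecule `CC(=O)OCC1(Cl)N=N1` holds a three-membered ring of one carbon and two nitrogens, and a double bond joins the two nitrogens.

Which bonds are gone on the product side? C8-N6 and C8-N9 break in the same step.

Which bonds are new? No bond joins atoms that stand apart in the reactant. N6-N9 is drawn double on the left and triple on the right.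

What are the products? They are the carbene `CC(=O)OC[C:8][Cl:4]`, whose C8 has two neighbours, Cl4 and the methylene carbon, and dinitrogen `[N:6]#[N:9]`, a separate molecule.

One set of geometries, optimised at B3LYP-D3(BJ)/def2-SVP, serves both levels; each reaction energy is taken between the separate, relaxed molecules of the two sides; electronic energies in the gas phase are used throughout.

At B3LYP/def2-SVP this step's reaction energy is 8.5 kcal/mol; at B3LYP-D3(BJ)/def2-SVP it is 11.3 kcal/mol, a shift of +2.8 kcal/mol.

Among the 107 steps counted for this class, shifts run from +2.5 kcal/mol to +4.5 kcal/mol in eight cases of ten, with a median of +3.3 kcal/mol; among those counted, this step lies inside that span.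

For a further step in this class, add 3.3 kcal/mol to the value at B3LYP/def2-SVP, and the result estimates its reaction energy at B3LYP-D3(BJ)/def2-SVP, usually to within 1.2 kcal/mol, as far as that span reaches from the median; that margin is on the change of level alone.

Worked on this step, 8.5 kcal/mol plus 3.3 kcal/mol makes 11.8 kcal/mol; the calculation at B3LYP-D3(BJ)/def2-SVP has 11.3 kcal/mol; the difference, 0.5 kcal/mol, is inside the margin.

How often such an estimate holds was counted on some computed cases of the class; for further cases it may hold less often.

B3LYP-D3(BJ)/def2-SVP puts this step's reaction energy too high: on the same geometries ωB97M-V/def2-TZVP gives +5.5 kcal/mol.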